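In `C1C[N+:1]([O-:9])=[CH:2]C1.C[C:7](C(F)(F)F)=[O:8]>>C[C@@:7]1(C(F)(F)F)[O:9][N:1]2CCC[C@@H:2]2[O:8]1` the bonds to make are C2-O8 and O9-C7, and no bond has to break outright. As drawn, from left to right, this step is a 1,3-dipolar cycloaddition of a nitrone to a carbonyl group. On the left stands a five-membered ring of N1, C2 and three methylene carbons. N1 carries a formal positive charge and is bonded to O9, which carries a formal negative charge. C2 bears one hydrogen and is double-bonded to N1. The partner is a ketone: C7 holds a methyl group and a trifluoromethyl group and is double-bonded to O8. C2-N1 drops to a single bond, and O8-C7 drops to a single bond. On the right stands one neutral molecule with two rings that share N1 and C2. The new ring has five members: C7, O9, N1, C2 and O8. C7 now bears O8, O9, the methyl group and the trifluoromethyl group, and it has no hydrogen. C2 bears N1, O8, a methylene carbon and its hydrogen. C7 and C2 are both stereocentres, each with one configuration as drawn. By reaction energy is meant the difference between the separate, relaxed molecules of the two sides; all energies are electronic energies in the gas phase; one set of geometries, optimised at B3LYP-D3(BJ)/def2-SVP, serves both levels. From B3LYP/def2-SVP to B3LYP-D3(BJ)/def2-SVP this step's reaction energy goes from -15.5 kcal/mol to -21.9 kcal/mol; the shift is -6.4 kcal/mol. Among the 36 steps counted for this class, the shift has a median of -6.6 kcal/mol, eight of ten from -7.4 kcal/mol to -5.2 kcal/mol; this step is among those counted and lies inside that span. On a further step of the class, the class's rule gives that step's reaction energy at B3LYP-D3(BJ)/def2-SVP as the one at B3LYP/def2-SVP less 6.6 kcal/mol, give or take 1.4 kcal/mol, that span's farthest reach from its median; that margin is on the change of level alone. This step by the rule: -15.5 kcal/mol less 6.6 kcal/mol comes to -22.1 kcal/mol, against -21.9 kcal/mol at B3LYP-D3(BJ)/def2-SVP, a gap of 0.2 kcal/mol, inside the margin.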